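What can be read off the drawings before any number is asked for? Both reactions join a diene to the same acrylate ester, `[CH2:1]=[CH:2]C(=O)OCC#N`, in which C2 carries the ester group and C1 is a bare methylene end. The two dienes are `[CH2:7]=[CH:4][C:6](=[CH2:9])C` and `[CH2:7]=[CH:4][C:6](=[CH2:9])F`. They differ in one group on C6: methyl in one, fluoro in the other. Two bonds form, C7-C1 and C9-C2, and a ring of six atoms closes. C6 takes part in neither new bond, but it stands next to C9, which does.

What should one group beside a forming bond do? The forecaster reasoned that the barrier would turn on how well the diene gives electron density to the acrylate. It expected methyl to raise the diene's occupied frontier orbital and so narrow the gap to the dienophile. It thought that fluorine would give through its lone pairs and withdraw through its bonds, leaving that orbital near the parent's or slightly below. The forecaster concluded that the methyl member would have the lower barrier, and it put a figure on the gap.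

The level is ωB97M-V/def2-TZVP//B3LYP-D3(BJ)/def2-SVP in the gas phase and the energies are given in electronic energy, unless something else is named; a barrier is counted from the separated molecules. The blind forecast that the methyl member would have the lower barrier holds: the barrier in electronic energy above the separated molecules at ωB97M-V/def2-TZVP//B3LYP-D3(BJ)/def2-SVP in the gas phase for the methyl member, 14.6 kcal/mol, is lower than that for the fluoro member, 17.3 kcal/mol. As for the size of the gap, the blind forecast of 1.5 kcal/mol for the gap by which the methyl member would lie below the other, both barriers taken in electronic energy above the separated molecules at ωB97M-V/def2-TZVP//B3LYP-D3(BJ)/def2-SVP in the gas phase, came out 1.2 kcal/mol too small, which counts as a hit. From one member to the other, the barrier in electronic energy above the separated molecules at ωB97M-V/def2-TZVP//B3LYP-D3(BJ)/def2-SVP in the gas phase of the fluoro member lies 2.7 kcal/mol above that of the methyl member.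

What has to be known about the transition states themselves? By bond order is meant the Wiberg bond order in the IAO basis, at B3LYP-D3(BJ)/def2-SVP. The transition state is early in both members. The group stands next to C9. The bond to ask about then is C9-C2, and its partner C7-C1 closes at the other end of the diene. How long is each in the two members? C7-C1 at the transition state of the methyl member, 2.06 Å, is shorter than C9-C2, 2.49 Å, and C9-C2 at the transition state of the fluoro member, 2.47 Å, is longer than C7-C1, 2.07 Å. Which of the two has moved on in each member? C7-C1 is further along than C9-C2 at the transition state of the methyl member, and at the transition state of the fluoro member, C7-C1 is further along than C9-C2. Do the two members part on any of this? The two members are about the same in the C7-C1 distance, the C9-C2 distance, the mean share of their change in bond order that the two forming bonds have made and the synchronicity, all at the transition state.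

Where does the step end? The reaction energy in electronic energy between the separate, relaxed molecules of the two sides at ωB97M-V/def2-TZVP//B3LYP-D3(BJ)/def2-SVP in the gas phase for the methyl member, -47.7 kcal/mol, and that for the fluoro member, -47.3 kcal/mol, are about the same. One check remains on the two barriers, at the level of the geometry. The barrier in electronic energy above the separated molecules at B3LYP-D3(BJ)/def2-SVP in the gas phase for the fluoro member, 9.7 kcal/mol, is higher than that for the methyl member, 6.5 kcal/mol.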